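The question: for the step `CO[C:1](=O)[C@@:9]1(C)[CH:7]=[CH:6][CH:3]=[C:4]1CC#N>>CO[C:1](=O)[C@@H:7]1[C:9](C)=[C:4](CC#N)[CH:3]=[CH:6]1`, how high is the barrier, how long are the two bonds at C1 at the transition state, and what does that transition state look like?

On seeing these structures, the forecaster pictured the carbonyl carbon C1 bridging C9 and C7.

The reactant holds a five-membered carbon ring. C9 is a quaternary ring carbon that carries the methyl group and the ester group, C7 is its ring neighbour, and the cyanomethyl group stands on C4. The bond C1-C9 breaks and the new bond C1-C7 forms. C9-C4 and C6-C3 each rise to a double bond, while C7-C6 and C3-C4 each drop to a single bond.

As drawn, from left to right, this step is a [1,5]-sigmatropic shift of an acyl group around a cyclopentadiene ring.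

The forecaster reasoned that the carbonyl pi system of the ester could interact with the diene during the transit. That contact should lower the barrier, and a simple alkyl or hydrogen migration would have to pass through a tighter arrangement. The methyl group on C9 was thought to help too. The forecaster argued that C9 should gain by turning from a quaternary centre into a trigonal carbon, and it reasoned that the new alkene should be more substituted and the step downhill. Then the forecaster judged that the bridging transition state should be reached comparatively easily, and it guessed one value for the barrier in free energy. The migrating carbon should sit midway between the two ring carbons, which would make the transition state central. The forecaster assumed that the bond to the quaternary carbon should already be weakened. It concluded that the breaking bond C1-C9 should be somewhat shorter than the forming bond C1-C7, and it guessed a partial length for each.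

Now the calculation. The path runs in one stage. For the energies, barriers are counted from the minimum at the reactant end of the path; unless something else is named they are given in free energy (low modes after Grimme, 1 M), in the gas phase, at ωB97M-V/def2-TZVP//B3LYP-D3(BJ)/def2-SVP. The step as a whole carries a -2.3 kcal/mol reaction energy in free energy (low modes after Grimme, 1 M) between the minima at the two ends of the path at ωB97M-V/def2-TZVP//B3LYP-D3(BJ)/def2-SVP in the gas phase.

How high is the climb between those two ends? With the saddle point and the minima on both sides kept as optimised at B3LYP-D3(BJ)/def2-SVP, the barrier in free energy (low modes after Grimme, 1 M) above the minimum at the reactant end of the path in the gas phase comes to 27.1 kcal/mol at B3LYP-D3(BJ)/def2-SVP, 27.0 kcal/mol at B3LYP-D3(BJ)/def2-TZVP, 25.1 kcal/mol at PBE0-D3(BJ)/def2-SVP, 27.9 kcal/mol at ωB97X-D/def2-TZVP and 28.5 kcal/mol at ωB97M-V/def2-TZVP. The blind forecast of 25.0 kcal/mol for the barrier in free energy (low modes after Grimme, 1 M) above the minimum at the reactant end of the path at ωB97M-V/def2-TZVP//B3LYP-D3(BJ)/def2-SVP in the gas phase came out 3.5 kcal/mol too low.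

Next comes the geometry of the saddle point, beginning with the bond that breaks. For this bond the optimised structures have a C1-C9 distance of 1.53 Å at the reactant end of the path and a C1-C9 distance of 1.91 Å at the transition state. The forecast of 2.12 Å for C1-C9 came out 0.21 Å too long. The bond that forms shows a C1-C7 distance of 1.52 Å at the product end of the path and a C1-C7 distance of 1.90 Å at the transition state. As for this second distance, the forecast of 2.20 Å for C1-C7 came out 0.30 Å too long. C1-C7 at the transition state, 1.90 Å, and C1-C9, 1.91 Å, are about the same.

The electrons remain to be asked about. By bond order is meant the Wiberg bond order in the IAO basis, by charge the IAO charge, at B3LYP-D3(BJ)/def2-SVP. For the charges, the calculation has C1 with a charge of 0.51 e at the reactant end of the path and C1 with a charge of 0.52 e at the transition state. The ring carbon that gives up the ester group appears as C9 with a charge of -0.02 e at the reactant end of the path and C9 with a charge of 0.01 e at the transition state. The ring carbon that receives it appears as C7 with a charge of -0.12 e at the reactant end of the path and C7 with a charge of -0.14 e at the transition state.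

How far have the bonds come at the saddle point? The two bonds at the migrating carbon carry a bond order of 0.43 for C1-C7 and a bond order of 0.41 for C1-C9. One pair of ring bonds carries a bond order of 1.30 for C9-C4 and a bond order of 1.43 for C6-C3. The other pair of ring bonds carries a bond order of 1.35 for C7-C6 and a bond order of 1.42 for C3-C4. Measured along the way from one end to the other, C1-C7 has covered 45% of the way to its product bond order, and C1-C9 has covered 56% of the way to its product bond order. The two forming and breaking bonds have made 50% of their change in bond order on average. The blind forecast that the transition state would be central holds: this is a central transition state.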